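`O=[C:2]1[CH:8]=[C:7](C(F)(F)F)[C@H:6]1C(F)F`

Notes for later, on a small fluorinated ring. Read the drawing slowly. The reactant is a four-membered ring of carbons with one carbonyl group in it. C2 is the carbonyl carbon and carries the oxygen. Next to it stands C8, which carries a hydrogen and is double-bonded to C7. C7 bears the trifluoromethyl group. C6 links C7 back to C2, and it bears a hydrogen and the difluoromethyl group. So the two fluorinated groups sit on neighbouring ring carbons, and C6 is the one saturated ring atom beside the carbonyl carbon.

The step as drawn is `O=[C:2]1[CH:8]=[C:7](C(F)(F)F)[C@H:6]1C(F)F>>O=[C:2]=[CH:8]/[C:7](C(F)(F)F)=[CH:6]/C(F)F`. Nothing enters or leaves, so the two sides hold the same atoms. As drawn, from left to right, this step is an electrocyclic ring opening of a cyclobutenone to a vinylketene.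

Now compare the right-hand side with the left, bond by bond. C2-C6 breaks. C2-C8 rises to a double bond, and C2 stays attached to its oxygen. C7-C6 rises to a double bond. C8-C7 drops to a single bond. C8 and C6 each keep their hydrogen, and the fluorinated groups stay on the carbons that bore them. Those four bonds are the whole list to keep an eye on.

What should the structures give, before any numbers? The forecaster pictured one concerted motion with a single transition state and no intermediate along the way. It expected the bonds to change in one smooth stage. The forecaster reasoned that the opening of the ring would drive the step and leave it close to thermoneutral. With that, the transition state should sit midway along the path. The forecaster inferred a figure for the barrier from the moderate heating it assumed for ring openings of this kind.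

Now the calculation. The level is B3LYP-D3(BJ)/def2-SVP in the gas phase and the energies are given in electronic energy, unless something else is named; a barrier is counted from the minimum at the reactant end of the path. Charges are IAO charges and bond orders are Wiberg bond orders in the IAO basis.

Three questions for the path: how far the breaking bond has got at each place, where the top lies, and how high that top is. Look at C2-C6 here, at its length and its bond order. 2% into the stretch of the path in which the bonds change, the electronic energy at B3LYP-D3(BJ)/def2-SVP in the gas phase stands at 10.9 kcal/mol above the minimum at the reactant end of the path; C2-C6 is 1.67 Å long (bond order 0.84).

At what place on the stretch is C2-C6 midway through its change? C2-C6 is half changed at 53% of the stretch of the path in which the bonds change.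

And where does the top of the climb come? The transition state comes at 58% of that stretch.

How high is that top? The climb comes out as a barrier of 25.3 kcal/mol in electronic energy above the minimum at the reactant end of the path at B3LYP-D3(BJ)/def2-SVP in the gas phase. Beside it stands a barrier of 27.8 kcal/mol in electronic energy above the minimum at the reactant end of the path at ωB97M-V/def2-TZVP//B3LYP-D3(BJ)/def2-SVP in the gas phase.

On the height, the blind forecast of 30.0 kcal/mol for the barrier in electronic energy above the minimum at the reactant end of the path at B3LYP-D3(BJ)/def2-SVP in the gas phase was 4.7 kcal/mol too high. For the place of the saddle point, the blind forecast that the transition state would be central holds: judged by how far the bond changes have come, the transition state is central. The forecast that the path would run in one stage holds: along the path the bonds change in one stage.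

Now to the far side of the top, with the same ring bond as the thing to read. 74% into the stretch of the path in which the bonds change, the electronic energy at B3LYP-D3(BJ)/def2-SVP in the gas phase stands at 22.2 kcal/mol above the minimum at the reactant end of the path; C2-C6 is 2.26 Å long (bond order 0.23). At 74% of that stretch the path is not yet at its end: the energy there lies 25.4 kcal/mol above the minimum at the product end of the path. The step shows a reaction energy of -3.2 kcal/mol in electronic energy between the minima at the two ends of the path at B3LYP-D3(BJ)/def2-SVP in the gas phase.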